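`Fc1ccc([C:4]#[N+:7][O-:1])cc1.C[C:9]#[CH:2]>>C[c:9]1[o:1][n:7][c:4](-c2ccc(F)cc2)[cH:2]1`

`C[Si](C)(C)[C:4]#[N+:7][O-:1].C[C:9]#[CH:2]>>C[Si](C)(C)[c:4]1[n:7][o:1][c:9](C)[cH:2]1`

Taken from left to right as drawn, the one reaction is a 1,3-dipolar cycloaddition of a nitrile oxide to an alkyne and so is the other.

The alkyne is the same in the 4-fluorophenyl member and the trimethylsilyl member: its terminal carbon C2 carries a hydrogen, and its inner carbon C9 carries a methyl group. On the left-hand side of each reaction, this alkyne stands beside a separate nitrile oxide, a chain of C4, N7 and O1 with a formal positive charge on N7 and a formal negative charge on O1. On the right-hand side stands one neutral molecule with a five-membered ring of C4, N7, O1, C9 and C2. Two new bonds join the two molecules of the left-hand side: C4-C2 forms, and O1-C9 forms. C4-N7 and C2-C9, the two triple bonds of the left-hand side, are ring bonds on the right-hand side. The formal charges are gone. The one group that changes is the substituent on C4: a 4-fluorophenyl group, bonded through a ring carbon, in the 4-fluorophenyl member, and a trimethylsilyl group, bonded through silicon, in the trimethylsilyl member. C4 carries this group on both sides of each reaction, so the group sits directly on an atom whose bonds change.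

Lower means further towards the negative; at 1.0 kcal/mol or less apart, two reaction energies are too close to call; reactants and products keep their gas-phase structures, and the solvent model is applied to these in a single-point calculation; one definition serves both members: right-hand side less left-hand side, taken between the separate, relaxed molecules of the two sides; the reaction energies compared are electronic ones, from the single level B3LYP-D3(BJ)/def2-SVP. Taken in the gas phase, the reaction energy is -82.0 kcal/mol in the 4-fluorophenyl member's case and -67.5 kcal/mol in the trimethylsilyl member's; the difference comes to 14.5 kcal/mol, and the lower value belongs to the 4-fluorophenyl member. In a conductor-like polarizable continuum model of toluene, -81.0 kcal/mol is computed as the reaction energy of the 4-fluorophenyl member, -66.7 kcal/mol as that of the trimethylsilyl member; the difference comes to 14.3 kcal/mol, and the lower value belongs to the 4-fluorophenyl member. The difference, the trimethylsilyl member's reaction energy less the 4-fluorophenyl member's, is what a formal exchange would cost or give: the trimethylsilyl member's reaction forwards together with the 4-fluorophenyl member's backwards. The shifts from the gas phase to the conductor-like model of toluene are +1.0 kcal/mol (the 4-fluorophenyl member) and +0.8 kcal/mol (the trimethylsilyl member); that takes the difference from +14.5 kcal/mol to +14.3 kcal/mol: a change of 0.2 kcal/mol. For 101 pairs from 82 reactions of the class, signs aside, the median is 1.2 kcal/mol for a reaction energy's shift and 0.2 kcal/mol for a difference's change, and 0.5 kcal/mol bounds the change in eight pairs out of ten; of 61 pairs with a lower member in the gas phase, that member is still the lower in the conductor-like model of toluene in 58, the other one in none, and the call is too close in 3; this pair is part of that count. In the case of one more pair from this class, the difference in the conductor-like model of toluene can be put equal to the one in the gas phase, a rule that is off by 0.5 kcal/mol or less eight times out of ten; the ranking is kept in 58 of 61 ranked pairs; for a single reaction energy the median shift is 1.2 kcal/mol, two times the difference's 0.2 kcal/mol or more; whether the continuum model is right in itself, these counts do not say. This pair: a change of 0.2 kcal/mol in the difference, within the 0.5 kcal/mol that covers eight pairs in ten; the ranking is the same both times: the 4-fluorophenyl member lies lower in the gas phase and in the conductor-like model of toluene.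

How often such an estimate holds was counted on some computed cases of the class; for further cases it may hold less often.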